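`Fc1ccc([C:6]#[N+:3][CH2-:5])cc1.c1ccc([C:1]#[CH:4])nc1`

One group differs between our two reactions: the group on C1 is 2-pyridyl in one member and isopropyl in the other. Let us put both on the board, the 2-pyridyl member as `Fc1ccc([C:6]#[N+:3][CH2-:5])cc1.c1ccc([C:1]#[CH:4])nc1>>Fc1ccc([C:6]2=[N:3][CH2:5][C:1](c3ccccn3)=[CH:4]2)cc1` and the isopropyl member as `Fc1ccc([C:6]#[N+:3][CH2-:5])cc1.CC(C)[C:1]#[CH:4]>>CC(C)[C:1]1=[CH:4][C:6](c2ccc(F)cc2)=[N:3][CH2:5]1`. Everything else stays as drawn. Both members share the partner `[CH2-:5][N+:3]#[C:6]c1ccc(F)cc1`, with its fluorinated aryl ring on C6, its positive charge on N3 and its negative charge on the methylene end C5. Two bonds form, C6-C4 and C5-C1. Each product holds a five-membered ring with one nitrogen in it. The varied group sits directly on C1, an atom that takes on a new bond, and it stands next to C4, the alkyne carbon of the other new bond.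

What does this one swap do to the barrier? At the transition state, how long is C5-C1, the new bond on the changed carbon, in each member? And what do we find for C6-C4, at the other end of the alkyne?

Energies come next, and a convention comes with them: unless the sentence names something else, read every energy as electronic energy at ωB97M-V/def2-TZVP on geometries from B3LYP-D3(BJ)/def2-SVP in the gas phase and every barrier as measured from the separated molecules. In the calculation, from the isopropyl member to the 2-pyridyl member the barrier in electronic energy above the separated molecules at ωB97M-V/def2-TZVP//B3LYP-D3(BJ)/def2-SVP in the gas phase goes down by 4.1 kcal/mol, from 10.0 kcal/mol to 5.9 kcal/mol.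

Now we go to the transition states, one new bond at a time. For the bonds, by bond order is meant the Wiberg bond order in the IAO basis, at B3LYP-D3(BJ)/def2-SVP. We begin at the changed carbon. Here C5-C1 at the transition state of the isopropyl member, 2.50 Å, is shorter than that bond at the transition state of the 2-pyridyl member, 2.62 Å. How far has this bond come in bond order? We find that the share of its change in bond order that C5-C1 has made at the transition state of the isopropyl member, 20%, is larger than that at the transition state of the 2-pyridyl member, 14%.

Then we cross the alkyne to the other new bond. At C4, C6-C4 at the transition state of the isopropyl member, 2.45 Å, is longer than that bond at the transition state of the 2-pyridyl member, 2.36 Å. In bond order, the share of its change in bond order that C6-C4 has made at the transition state of the isopropyl member, 18%, and that at the transition state of the 2-pyridyl member, 21%, are about the same.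

Now we take each member on its own, the isopropyl one to start with. Within this structure, C5-C1 at the transition state of the isopropyl member, 2.50 Å, is longer than C6-C4, 2.45 Å, and C5-C1 and C6-C4 are about equally far along at the transition state of the isopropyl member. Turning to the pyridine-bearing structure, C5-C1 at the transition state of the 2-pyridyl member, 2.62 Å, is longer than C6-C4, 2.36 Å. Placing these saddle points on the path, the transition state is early in both members.

Where does the step end? For the two products, the reaction energy in electronic energy between the separate, relaxed molecules of the two sides at ωB97M-V/def2-TZVP//B3LYP-D3(BJ)/def2-SVP in the gas phase for the 2-pyridyl member, -100.1 kcal/mol, is lower than that for the isopropyl member, -96.1 kcal/mol. The geometry calculation itself gets a line on the board too: the barrier in electronic energy above the separated molecules at B3LYP-D3(BJ)/def2-SVP in the gas phase for the 2-pyridyl member, 2.1 kcal/mol, is lower than that for the isopropyl member, 7.2 kcal/mol.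

And the C5-C1 distance at the transition state, beside the barrier?

In this pair the lower barrier in electronic energy above the separated molecules at ωB97M-V/def2-TZVP//B3LYP-D3(BJ)/def2-SVP in the gas phase goes with the longer C5-C1 distance at the transition state.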